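`C[C@@:9]1([CH:4]=O)[CH:8]=[CH:2][CH:5]=[C:6]1Cl>>C[C:9]1=[C:6](Cl)[CH:5]=[CH:2][C@H:8]1[CH:4]=O`

`C[C@@:9]1([CH:4]=O)[CH:8]=[CH:2][CH:5]=[C:6]1C(F)F>>C[C:9]1=[C:6](C(F)F)[CH:5]=[CH:2][C@H:8]1[CH:4]=O`

The two reactions drawn here belong to one class: read from left to right, each is a [1,5]-sigmatropic shift of an acyl group around a cyclopentadiene ring.

The one change between the two structures sits on C6: the chloro member has a chlorine atom there, and the difluoromethyl member has a difluoromethyl group. Everything else in the two drawings is identical. Each starting molecule is a cyclopentadiene, a five-membered carbon ring with two double bonds. The ring runs C9, C8, C2, C5, C6 and back to C9. C9 is the saturated ring carbon, and it carries a methyl group and a formyl group whose carbon is C4. C8-C2 and C5-C6 are the double bonds of the ring. In both members, C4-C8 forms and C4-C9 breaks, which hands the formyl group from C9 to its ring neighbour C8. Around the ring, C9-C6 and C2-C5 each rise to a double bond, while C8-C2 and C5-C6 each drop to a single bond. The changed group is on neither end of the bonds that form or break: its carbon, C6, is bonded directly to C9. Each product is again a cyclopentadiene. Its saturated ring carbon is now C8, which carries a hydrogen and the formyl group. C9 still bears the methyl group, and C6 still bears the chlorine atom or the difluoromethyl group.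

The energies in both media rest on the geometries optimised in the gas phase; both members' barriers are counted from the reactant at its lowest located minimum; the kind of energy and the level stay the same throughout: electronic energy, at B3LYP-D3(BJ)/def2-SVP; at 1.0 kcal/mol or less a gap counts as too close to call.

In the gas phase, the chloro member has a barrier of 14.0 kcal/mol and the difluoromethyl member one of 14.7 kcal/mol; the gap, 0.7 kcal/mol, is too close to call.

The chloro member's barrier stands at 14.3 kcal/mol and the difluoromethyl member's at 15.5 kcal/mol in a conductor-like polarizable continuum model of acetonitrile: the chloro member has the lower barrier, by 1.2 kcal/mol.

Between the gas phase and the conductor-like model of acetonitrile the two barriers move by +0.3 kcal/mol (the chloro member) and +0.8 kcal/mol (the difluoromethyl member); the difluoromethyl member's barrier less the chloro member's makes a gap of +0.7 kcal/mol before the change and of +1.2 kcal/mol after, a move of 0.5 kcal/mol.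

With 119 pairs of 98 reactions of this class counted, barriers move by 0.4 kcal/mol in the median, gaps by 0.3 kcal/mol, each taken without its sign; in eight of ten pairs the gap moves by 0.7 kcal/mol at most; where the gap is called in the gas phase, in 33 pairs, the order holds in the conductor-like model of acetonitrile in 28, turns in none and is too close to call in 5; this pair is one of those counted.

If a further pair of this class is in question, the gap in the gas phase stands for the gap in the conductor-like model of acetonitrile, give or take 0.7 kcal/mol in eight cases of ten; the barriers themselves move somewhat further: 0.4 kcal/mol in the median against 0.3 kcal/mol, less than twice as far; what is counted is what the change of medium does to a pair's gap, not the error of the continuum model.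

With 0.5 kcal/mol, the move of this pair's gap lies within the allowance of 0.7 kcal/mol; too close to call in the gas phase, the pair's order is called in the conductor-like model of acetonitrile: the chloro member has the lower barrier.

How often such an estimate holds was counted on some computed cases of the class; for further cases it may hold less often.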